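`C[C:7]1=[C:3](c2ccccc2)[C@@H:6]2CC[C@H:1]1[C:2]2=[O:9]>>C[C:7]1=[CH:1]CC[CH:6]=[C:3]1c1ccccc1.[C-:2]#[O+:9]`

`C[C:7]1=[C:3](Oc2ccccc2)[C@H:6]2CC[C@@H:1]1[C:2]2=[O:9]>>C[C:7]1=[CH:1]CC[CH:6]=[C:3]1Oc1ccccc1.[C-:2]#[O+:9]`

One class holds both reactions shown: taken from left to right as drawn, either one is a cheletropic loss of carbon monoxide from a cyclic ketone to a diene.

The same bridged ketone frame stands on the left-hand side of the phenyl member and of the phenoxy member: a six-membered carbon ring spanned by a carbonyl bridge. The carbonyl carbon C2, double-bonded to O9, joins the two bridgehead carbons C1 and C6. Two methylene carbons link C1 and C6 on one side of the ring, and on the other side C7 and C3 link them, joined to each other by a double bond. C7 carries a methyl group.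

On the right-hand side of each member stand two separate molecules: carbon monoxide, made of C2 and O9, and a cyclohexadiene. Two bonds break, C6-C2 and C1-C2. C7-C1 rises to a double bond, C6-C3 rises to a double bond, and C3-C7 drops to a single bond. C2-O9 is drawn as a triple bond on the right-hand side, with a negative formal charge on C2 and a positive one on O9.

The one group that changes is the group on C3. The phenyl member has a phenyl ring bonded directly to C3, and the phenoxy member has a phenoxy group bonded to C3 through its oxygen. On the left-hand side, that group sits on an atom whose bonds change, next to C6, which holds one of the two bonds to C2. On the right-hand side, it sits on one end of the new double bond to C6, next to C7.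

The structures of reactants and products were optimised once, in the gas phase, and both media use them; the reaction energies compared are electronic ones, from the single level B3LYP-D3(BJ)/def2-SVP; a reaction energy is, for both members, the difference between the separate, relaxed molecules of the two sides, left-hand side subtracted from right-hand side; two reaction energies within 1.0 kcal/mol of each other are too close to call; otherwise the more negative one is named as the lower.

In the gas phase, 14.2 kcal/mol is computed as the reaction energy of the phenyl member, 10.4 kcal/mol as that of the phenoxy member; the phenoxy member's reaction energy is the lower of the two, by 3.8 kcal/mol.

Taken in a conductor-like polarizable continuum model of acetonitrile, the reaction energy is 16.6 kcal/mol in the phenyl member's case and 12.7 kcal/mol in the phenoxy member's; the two differ by 3.9 kcal/mol, with the phenoxy member the lower.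

The difference, the phenoxy member's reaction energy less the phenyl member's, is what a formal exchange would cost or give: the phenoxy member's reaction forwards together with the phenyl member's backwards.

Between the gas phase and the conductor-like model of acetonitrile the shifts in reaction energy are +2.4 kcal/mol for the phenyl member, +2.3 kcal/mol for the phenoxy member; the difference reads -3.8 kcal/mol in the gas phase and -3.9 kcal/mol in the conductor-like model of acetonitrile and so changes by 0.1 kcal/mol.

Within the class (320 counted pairs from 264 reactions), a reaction energy shifts by 2.3 kcal/mol in the median, a difference by 0.4 kcal/mol (sizes only); eight in ten differences change by 0.9 kcal/mol at most; for the 192 pairs that can be ranked in the gas phase, the ranking in the conductor-like model of acetonitrile is the same in 175, reversed in none and too close to call in 17; this pair is one of the pairs counted for the class.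

In the case of one more pair from this class, take the difference in the conductor-like model of acetonitrile to be its value in the gas phase: within 0.9 kcal/mol of that value eight times out of ten; in 175 of the 192 ranked pairs the lower member stays the same; single reaction energies are shifted at least twice as much, 2.3 kcal/mol against 0.4 kcal/mol in the median; the counts compare one setting with the other and give no verdict on the continuum model.

For this pair the rule is off by 0.1 kcal/mol, a miss within the 0.9 kcal/mol that covers eight pairs in ten; the ranking is the same both times: the phenoxy member lies lower in the gas phase and in the conductor-like model of acetonitrile.

How often such an estimate holds was counted on some computed cases of the class; for further cases it may hold less often.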